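`CC[N:2]=[N+:9]=[N-:8].CS(=O)(=O)[C:3](C)=[CH2:6]`

The ring in which the bonds change has five atoms: N2, N9 and N8 from the azide, C3 and C6 from the alkene. The reaction that closes it is drawn as `CC[N:2]=[N+:9]=[N-:8].CS(=O)(=O)[C:3](C)=[CH2:6]>>CC[N:2]1[N:9]=[N:8][C@:3](C)(S(C)(=O)=O)[CH2:6]1`. The step drawn here, read from left to right, is a 1,3-dipolar cycloaddition of an azide to an alkene.

Start on the left. N2 carries the ethyl group and is doubly bonded to N9, the central nitrogen, which has the positive formal charge. N8 is the terminal nitrogen, with the negative formal charge. In the alkene, C3 carries a methyl group and the methanesulfonyl group and is doubly bonded to C6, a methylene end.

On the right, two bonds form. N2-C6 is a new bond, joining the nitrogen with the ethyl group to the methylene end. N8-C3 is a new bond, joining the terminal nitrogen to the carbon that holds both substituents. N2-N9 drops to a single bond, and C6-C3 drops to a single bond. In the ring as drawn, N9 and N8 are doubly bonded to each other, C3 keeps its methyl group and its methanesulfonyl group, and no atom carries a formal charge.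

Between the two sides of the drawing stands a transition state, and two conventions are needed to place it. Energies are given in electronic energy at B3LYP-D3(BJ)/def2-SVP in the gas phase and a barrier is counted from the complex of the two partners, unless something else is named. The bond orders are of Wiberg's kind, in the IAO basis and the charges are IAO charges. Where on the path does the transition state lie? 41% of the stretch of the path in which the bonds change lies before the transition state.

How high does it stand? The calculation finds a barrier that comes to 16.7 kcal/mol above the complex of the two partners, in electronic energy at B3LYP-D3(BJ)/def2-SVP in the gas phase, with a barrier that comes to 20.2 kcal/mol above the complex of the two partners, in electronic energy at ωB97M-V/def2-TZVP//B3LYP-D3(BJ)/def2-SVP in the gas phase right beside it.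

How far have the two forming bonds come at that point? At the transition state the two forming bonds stand, on average, at 34% of their change in bond order; under 40% counts as early and over 60% as late, so it is early; the per cent of the stretch measures something else, the place on the way. The path runs in one stage.

Next, the bonds to look at are again N2-C6 and N8-C3. The point at 51% of the stretch of the path in which the bonds change has an electronic energy at B3LYP-D3(BJ)/def2-SVP in the gas phase of 15.5 kcal/mol above the complex of the two partners, with 1.98 Å for N2-C6 (bond order 0.50), 2.14 Å for N8-C3 (0.43).

The same labels, N2-C6 and N8-C3, lead to the next point. The point at 96% of that stretch has an energy of -16.5 kcal/mol, with 1.52 Å for N2-C6 (bond order 0.93), 1.65 Å for N8-C3 (0.89). The path goes on beyond the point at 96% of that stretch: the energy there is still 9.1 kcal/mol above the minimum at the product end of the path. The calculation gives a reaction energy of -25.6 kcal/mol between the minima at the two ends of the path, in electronic energy at B3LYP-D3(BJ)/def2-SVP in the gas phase.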